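Bonds to make and break in `C[c:4]1[n:7][n:8](C(F)(F)F)[c:1](=O)[o:5]1>>C[C:4]#[N+:7][N-:8]C(F)(F)F.O=[C:1]=[O:5]`: C4-O5 and N8-C1 have to break, and no pair of atoms that starts unbonded has to be joined.

The step drawn here, read from left to right, is a loss of carbon dioxide from a 1,3,4-oxadiazol-2(3H)-one to a nitrile imine.

Notes on the reactant, `C[c:4]1[n:7][n:8](C(F)(F)F)[c:1](=O)[o:5]1`: it is a five-membered ring of C4, N7, N8, C1 and O5. C4 carries a methyl group and has a double bond to N7, which is bonded to N8. N8 carries a trifluoromethyl group and is also bonded to C1. C1 is the carbonyl carbon, with an oxygen outside the ring, and O5 is the ring oxygen, bonded to both C1 and C4.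

Product side: `C[C:4]#[N+:7][N-:8]C(F)(F)F` is an open chain, the nitrile imine. C4 is triple-bonded to N7, N7 has a formal positive charge, and N8 has a formal negative charge. The other product, `O=[C:1]=[O:5]`, is carbon dioxide, with C1 double-bonded to each of its two oxygens, one of them O5. Drawn single in the ring, C1-O5 rises to a double bond on this side.

By reaction energy is meant the difference between the separate, relaxed molecules of the two sides; electronic energies in the gas phase are used throughout; the geometries come from B3LYP-D3(BJ)/def2-SVP and stay the same at both levels. From B3LYP-D3(BJ)/def2-SVP to ωB97M-V/def2-TZVP this step's reaction energy goes from 35.8 kcal/mol to 37.8 kcal/mol; the shift is +2.0 kcal/mol. Over 111 counted steps of this class, the median shift is +4.0 kcal/mol, with eight of ten between +3.3 kcal/mol and +4.9 kcal/mol; this step, one of those counted, lies under that span. As to a further step of the class, the estimate of the reaction energy at ωB97M-V/def2-TZVP is the value at B3LYP-D3(BJ)/def2-SVP plus 4.0 kcal/mol; 0.9 kcal/mol is the margin, that span's farthest reach from its median; the margin tells how well the one level can stand in for the other in this class, not how accurate either is. For this step the rule yields 35.8 kcal/mol plus 4.0 kcal/mol, that is 39.8 kcal/mol, where ωB97M-V/def2-TZVP gives 37.8 kcal/mol; the two values lie 2.0 kcal/mol apart, outside the margin.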